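Study notes, diazo step. Start with what sits on the reacting atoms. In `[CH2:1]=[N+:9]=[N-:4]` the carbon C1 carries two hydrogens and is double-bonded to N9, the middle nitrogen, which has the formal plus charge; N4 at the outer end has the formal minus charge and carries no substituent at all. In `[CH:7]#[C:3]Cc1ccc(Br)cc1` the triple bond runs between C3 and C7. C7 is the terminal carbon and carries one hydrogen. C3 carries a methylene group, and that methylene links it to a benzene ring with a bromine in the para position. Labelled and drawn out, the step is `[CH2:1]=[N+:9]=[N-:4].Brc1ccc(C[C:3]#[CH:7])cc1>>Brc1ccc(C[C:3]2=[CH:7][N:4]=[N:9][CH2:1]2)cc1`. The step drawn here, read from left to right, is a 1,3-dipolar cycloaddition of a diazo compound to an alkyne.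

Read the drawing atom by atom. C1 ends up joined to C3, the carbon with the substituent, and N4 ends up joined to C7, the carbon with the hydrogen. Those are the two new bonds: C1-C3 forms and N4-C7 forms. The drawn product has a five-membered ring made of C1, C3, C7, N4 and N9, with the methylene arm still on C3 and both formal charges gone. C1-N9 drops to a single bond. The triple bond C3-C7 is a double bond in the ring. The bromine and the benzene ring take no part in any bond change as drawn.

Conventions before any energy: what follows is electronic energy at B3LYP-D3(BJ)/def2-SVP in the gas phase, with each barrier counted from the complex of the two partners, wherever nothing else is named. Also, by bond order is meant the Wiberg bond order in the IAO basis, by charge the IAO charge.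

Now along the path. The atoms to watch are the pairs C1 with C3 and N4 with C7. 2% of the way along the stretch of the path in which the bonds change, the electronic energy at B3LYP-D3(BJ)/def2-SVP in the gas phase lies 9.9 kcal/mol above the complex of the two partners; C1-C3 measures 2.62 Å (bond order 0.07), N4-C7 measures 2.60 Å (0.06). Where does the transition state lie? 31% of the stretch of the path in which the bonds change lies before the transition state. How far have the bond changes come there? Judged by how far the bond changes have come at the transition state, 27% on average (under 40% early, over 60% late), the transition state is early; the per cent of the stretch says where it lies on the way, which is another measure. And how high does it stand? The calculation gives an 18.3 kcal/mol barrier at B3LYP-D3(BJ)/def2-SVP in the gas phase, in electronic energy, above the complex of the two partners, and beside it sits a 20.7 kcal/mol barrier at ωB97M-V/def2-TZVP//B3LYP-D3(BJ)/def2-SVP in the gas phase, in electronic energy, above the complex of the two partners. The path has a single stage.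

Then back to the pairs C1 with C3 and N4 with C7, beyond the transition state. 98% of the way along the stretch of the path in which the bonds change, the electronic energy at B3LYP-D3(BJ)/def2-SVP in the gas phase lies 41.8 kcal/mol below the complex of the two partners; C1-C3 measures 1.51 Å (bond order 1.00), N4-C7 measures 1.58 Å (1.00). Worth noting: the point at 98% of that stretch is not the path's end: its energy stands 8.0 kcal/mol above the minimum at the product end of the path. For the whole step, the calculation has a -49.8 kcal/mol reaction energy at B3LYP-D3(BJ)/def2-SVP in the gas phase, in electronic energy, between the minima at the two ends of the path.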